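How high is the barrier of this step, when one saddle point can be quoted as so many different numbers?

Let us start with the structures: `CC(=O)/[CH:1]=[N+:2](/C)[O-:5].COC(=O)CC[C:6]#[CH:4]>>COC(=O)CC[C:6]1=[CH:4][C@H:1](C(C)=O)[N:2](C)[O:5]1`. C1 carries an acetyl group and one hydrogen, and it is doubly bonded to N2. N2 bears a methyl group and the oxygen O5, with a positive formal charge on N2 and a negative one on O5. In the other partner, C4 is the terminal alkyne carbon with its hydrogen, and C6 carries a chain of two methylene groups that ends in a methyl ester group. C1-C4 and O5-C6 are the two new bonds, and they close a ring of five atoms.

The step drawn here, read from left to right, is a 1,3-dipolar cycloaddition of a nitrone to an alkyne.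

From the structures one would expect the linear alkyne to have to bend on the way to the saddle point. The forecaster reasoned that the nitrone would lose conjugation as well. It expected those costs to be balanced against strong bonding at C1-C4. The forecaster reasoned that a weak alkyne pi bond would be traded for two strong sigma bonds. It expected the reaction to run clearly downhill on that trade.

Any number needs a convention first. Unless something else is named, barriers are counted from the separated molecules and given in electronic energy, in the gas phase, at ωB97M-V/def2-TZVP//B3LYP-D3(BJ)/def2-SVP. On that footing the calculation arrives at a barrier that comes to 10.6 kcal/mol in electronic energy above the separated molecules at ωB97M-V/def2-TZVP//B3LYP-D3(BJ)/def2-SVP in the gas phase. On the height of this climb, the blind forecast of 15.0 kcal/mol for the barrier in electronic energy above the separated molecules at ωB97M-V/def2-TZVP//B3LYP-D3(BJ)/def2-SVP in the gas phase turned out 4.4 kcal/mol too high.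

That value is bare electronic energy, and other kinds of energy can stand in its place. Zero-point energy is the vibrational energy that a molecule keeps in its lowest vibrational state. With that term included, the saddle point stands at a barrier that comes to 11.9 kcal/mol in electronic energy with zero-point energy above the separated molecules at ωB97M-V/def2-TZVP//B3LYP-D3(BJ)/def2-SVP in the gas phase. Enthalpy comes next, with a barrier that comes to 11.1 kcal/mol in enthalpy above the separated molecules at ωB97M-V/def2-TZVP//B3LYP-D3(BJ)/def2-SVP in the gas phase. Passing to free energy, we reach a barrier that comes to 26.5 kcal/mol in free energy (harmonic, 1 atm) above the separated molecules at ωB97M-V/def2-TZVP//B3LYP-D3(BJ)/def2-SVP in the gas phase. The treatment of the low modes brings a barrier that comes to 26.7 kcal/mol in free energy (low modes after Grimme, 1 atm) above the separated molecules at ωB97M-V/def2-TZVP//B3LYP-D3(BJ)/def2-SVP in the gas phase. A change of standard state gives a barrier that comes to 24.6 kcal/mol in free energy (harmonic, 1 M) above the separated molecules at ωB97M-V/def2-TZVP//B3LYP-D3(BJ)/def2-SVP in the gas phase, and with the low modes treated as before, a barrier that comes to 24.8 kcal/mol in free energy (low modes after Grimme, 1 M) above the separated molecules at ωB97M-V/def2-TZVP//B3LYP-D3(BJ)/def2-SVP in the gas phase.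

Now keep the geometries and change the level. The barrier in electronic energy above the separated molecules in the gas phase, always with the saddle point and the minima on both sides as optimised at B3LYP-D3(BJ)/def2-SVP, comes to 5.6 kcal/mol at B3LYP-D3(BJ)/def2-SVP, 16.2 kcal/mol at B3LYP/6-31G(d), 12.1 kcal/mol at ωB97X-D/6-311+G(d,p), 8.8 kcal/mol at ωB97X-D/def2-SVP and 10.6 kcal/mol at ωB97M-V/def2-TZVP.

Each of these values can also be read as a shift. With B3LYP-D3(BJ)/def2-SVP as the reference, ωB97X-D/def2-SVP//B3LYP-D3(BJ)/def2-SVP gives a barrier, counted from the separated molecules, that is 3.2 kcal/mol higher, in electronic energy in the gas phase. In the same way, with B3LYP-D3(BJ)/def2-SVP as the reference, ωB97X-D/6-311+G(d,p)//B3LYP-D3(BJ)/def2-SVP gives a barrier, counted from the separated molecules, that is 6.5 kcal/mol higher, in electronic energy in the gas phase. Likewise, with B3LYP-D3(BJ)/def2-SVP as the reference, B3LYP/6-31G(d)//B3LYP-D3(BJ)/def2-SVP gives a barrier, counted from the separated molecules, that is 10.6 kcal/mol higher, in electronic energy in the gas phase.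

Solvent comes last, through two continuum models for each of two solvents. Going from the gas phase to a conductor-like polarizable continuum model of toluene at B3LYP-D3(BJ)/def2-SVP, in electronic energy, raises the barrier, counted from the separated molecules, by 2.6 kcal/mol, and going from the gas phase to the SMD (solvation model based on density) continuum model of toluene at B3LYP-D3(BJ)/def2-SVP, in electronic energy, raises the barrier, counted from the separated molecules, by 3.2 kcal/mol. For the other solvent, going from the gas phase to a conductor-like polarizable continuum model of acetonitrile at B3LYP-D3(BJ)/def2-SVP, in electronic energy, raises the barrier, counted from the separated molecules, by 4.6 kcal/mol, and going from the gas phase to the SMD (solvation model based on density) continuum model of acetonitrile at B3LYP-D3(BJ)/def2-SVP, in electronic energy, raises the barrier, counted from the separated molecules, by 4.8 kcal/mol.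

Where does the step lead? The path ends with a -45.9 kcal/mol reaction energy in electronic energy between the minima at the two ends of the path at ωB97M-V/def2-TZVP//B3LYP-D3(BJ)/def2-SVP in the gas phase. The same minima show a -40.8 kcal/mol reaction energy in electronic energy between the minima at the two ends of the path at B3LYP-D3(BJ)/def2-SVP in the gas phase. The other count yields a -52.5 kcal/mol reaction energy in electronic energy between the separate, relaxed molecules of the two sides at ωB97M-V/def2-TZVP//B3LYP-D3(BJ)/def2-SVP in the gas phase. The blind forecast of -36.0 kcal/mol for the reaction energy in electronic energy between the separate, relaxed molecules of the two sides at ωB97M-V/def2-TZVP//B3LYP-D3(BJ)/def2-SVP in the gas phase turned out 16.5 kcal/mol too high.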